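In `Br[c:7]1[cH:2][cH:6]o[cH:4]1.CO/[CH:5]=[CH:8]/[N+](=O)[O-]>>CO[C@H:5]1[C@@H:4]2O[C@@H:6]([CH:2]=[C:7]2Br)[C@@H:8]1[N+](=O)[O-]`, the ring carbons C4 and C6 each carry a hydrogen and stand next to the ring oxygen, the bromine stands on C7, the neighbour of C4, and C2 lies between C7 and C6. In the other partner, C5 carries the methoxy group, C8 carries the nitro group, and a double bond joins C5 and C8. The step drawn here, read from left to right, is a Diels-Alder reaction. C6-C8 and C4-C5 are the two new bonds. C2-C7 rises to a double bond, and C8-C5 drops to a single bond. The carbons C2, C4, C5, C6, C7 and C8 close into one ring, and the oxygen bridges C4 and C6 in `CO[C@@H]1[C@@H]([N+](=O)[O-])[C@@H]2C=C(Br)[C@H]1O2`. At the transition state the reacting atoms form a ring of six atoms, and the shape is exo, with the nitro group as the reference group.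

How high is the barrier of this step, in which kind of energy, and counted from where? A convention comes first: unless something else is named, an energy here is an electronic energy at ωB97M-V/def2-TZVP on geometries from B3LYP-D3(BJ)/def2-SVP in the gas phase and a barrier is counted from the separated molecules. On that footing the calculation gives a barrier of 22.5 kcal/mol in electronic energy above the separated molecules at ωB97M-V/def2-TZVP//B3LYP-D3(BJ)/def2-SVP in the gas phase.

Zero-point energy is the vibrational energy that a molecule holds even in its lowest vibrational state. With this term the step has a barrier of 23.1 kcal/mol in electronic energy with zero-point energy above the separated molecules at ωB97M-V/def2-TZVP//B3LYP-D3(BJ)/def2-SVP in the gas phase. The barrier, counted from the separated molecules, moves by 0.6 kcal/mol when electronic energy with zero-point energy takes the place of electronic energy at B3LYP-D3(BJ)/def2-SVP in the gas phase: the two values count as about the same. Passing to enthalpy, the step shows a barrier of 22.6 kcal/mol in enthalpy above the separated molecules at ωB97M-V/def2-TZVP//B3LYP-D3(BJ)/def2-SVP in the gas phase. Free energy brings the next number, a barrier of 36.6 kcal/mol in free energy (harmonic, 1 atm) above the separated molecules at ωB97M-V/def2-TZVP//B3LYP-D3(BJ)/def2-SVP in the gas phase. The barrier, counted from the separated molecules, rises by 14.1 kcal/mol when free energy (harmonic, 1 atm) takes the place of electronic energy at B3LYP-D3(BJ)/def2-SVP in the gas phase. The treatment of low modes enters next, and the step then has a barrier of 37.2 kcal/mol in free energy (low modes after Grimme, 1 atm) above the separated molecules at ωB97M-V/def2-TZVP//B3LYP-D3(BJ)/def2-SVP in the gas phase. The standard state comes last. Its change gives a barrier of 34.7 kcal/mol in free energy (harmonic, 1 M) above the separated molecules at ωB97M-V/def2-TZVP//B3LYP-D3(BJ)/def2-SVP in the gas phase. With the low-mode treatment and the new standard state in place, the step has a barrier of 35.3 kcal/mol in free energy (low modes after Grimme, 1 M) above the separated molecules at ωB97M-V/def2-TZVP//B3LYP-D3(BJ)/def2-SVP in the gas phase.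

From where is the barrier counted? So far the zero has been the separated molecules. The second zero is the complex that the two partners form, the minimum at the reactant end of the path. Counted from there, the step has a barrier of 27.2 kcal/mol in electronic energy above the complex of the two partners at ωB97M-V/def2-TZVP//B3LYP-D3(BJ)/def2-SVP in the gas phase. The same zero gives a barrier of 29.5 kcal/mol in free energy (low modes after Grimme, 1 M) above the complex of the two partners at ωB97M-V/def2-TZVP//B3LYP-D3(BJ)/def2-SVP in the gas phase. How far apart do the two zeros lie? Counted from the complex of the two partners the barrier in electronic energy at B3LYP-D3(BJ)/def2-SVP in the gas phase is 7.0 kcal/mol higher than counted from the separated molecules. One caution: in a basis of this size each partner borrows the other's basis functions once the two are close, which lowers the complex and the transition state by a few kcal/mol against the separated molecules (basis-set superposition).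

Where does the step lead? The path shows a 0.0 kcal/mol reaction energy in electronic energy between the minima at the two ends of the path at B3LYP-D3(BJ)/def2-SVP in the gas phase. The step has a -7.3 kcal/mol reaction energy in electronic energy between the minima at the two ends of the path at ωB97M-V/def2-TZVP//B3LYP-D3(BJ)/def2-SVP in the gas phase.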